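`C=C[N:1]=[N+:2]=[N-:6].C[C:5]1=[C:4](C)C(=O)OC1=O`

Bonds to make, N1-C5 and N6-C4; bonds to break outright, none, going by the drawing: `C=C[N:1]=[N+:2]=[N-:6].C[C:5]1=[C:4](C)C(=O)OC1=O>>C=C[N:1]1[N:2]=[N:6][C@:4]2(C)C(=O)OC(=O)[C@:5]12C`. The step drawn here, read from left to right, is a 1,3-dipolar cycloaddition of an azide to an alkene.

Left side, two molecules. The azide is `C=C[N:1]=[N+:2]=[N-:6]`: a vinyl group on N1, then the chain N1, N2, N6, drawn with a formal plus charge on N2 and a formal minus charge on N6. The partner is `C[C:5]1=[C:4](C)C(=O)OC1=O`, a cyclic anhydride, its five-membered ring made of C4, C5, two carbonyl carbons and the ring oxygen. C4 and C5 are joined by a double bond, and each of them carries one methyl group and one carbonyl carbon.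

Right side, one molecule: `C=C[N:1]1[N:2]=[N:6][C@:4]2(C)C(=O)OC(=O)[C@:5]12C`, two five-membered rings sharing the C5-C4 bond. The new ring is a triazoline and runs N1, N2, N6, C4, C5. N1-N2 drops to a single bond, and C5-C4 drops to a single bond as well. N2 and N6 are joined by a double bond here, and neither has a formal charge. C5 now has N1, C4, its methyl carbon and its carbonyl carbon around it; C4 has N6, C5, its methyl carbon and its carbonyl carbon. Both are drawn as stereocentres.

Electronic energies in the gas phase are used throughout; the two levels differ in how the energy is computed, not in the structures: the geometries are those of B3LYP-D3(BJ)/def2-SVP; reaction energies are differences between the separate, relaxed molecules of the two sides. This step's reaction energy reads -9.3 kcal/mol at B3LYP/def2-SVP and -19.1 kcal/mol at B3LYP-D3(BJ)/def2-SVP; that is a shift of -9.8 kcal/mol. Among the 636 steps counted for this class, the median shift is -7.5 kcal/mol, with eight of ten between -9.2 kcal/mol and -6.0 kcal/mol; this step, one of those counted, lies under that span. As to a further step of the class, the estimate of the reaction energy at B3LYP-D3(BJ)/def2-SVP is the value at B3LYP/def2-SVP less 7.5 kcal/mol, with a margin of 1.7 kcal/mol, as far as that span reaches from the median; such a margin covers the move from one level to the other and says nothing of the error left at the second. On this step: -9.3 kcal/mol less 7.5 kcal/mol gives -16.8 kcal/mol, where B3LYP-D3(BJ)/def2-SVP gives -19.1 kcal/mol; the difference, 2.3 kcal/mol, is outside the margin.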